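`CC(=O)/[CH:8]=[N+:5](\C)[CH2-:6].C/[CH:7]=[CH:9]\OC(F)(F)F`

The two reactions differ in one group, the substituent on C9 of the alkene: in one member it is the trifluoromethoxy group, in the other the trifluoromethyl group. The trifluoromethoxy member is drawn as `CC(=O)/[CH:8]=[N+:5](\C)[CH2-:6].C/[CH:7]=[CH:9]\OC(F)(F)F>>CC(=O)[C@H:8]1[N:5](C)[CH2:6][C@@H:7](C)[C@H:9]1OC(F)(F)F`, and the trifluoromethyl member as `CC(=O)/[CH:8]=[N+:5](\C)[CH2-:6].C/[CH:7]=[CH:9]\C(F)(F)F>>CC(=O)[C@H:8]1[N:5](C)[CH2:6][C@@H:7](C)[C@H:9]1C(F)(F)F`. The atom bonded to C9 is oxygen in the trifluoromethoxy member and carbon in the trifluoromethyl member. The other reactant is common to both, `CC(=O)/[CH:8]=[N+:5](\C)[CH2-:6]`: C6 is a methylene end with a negative formal charge, N5 has a positive formal charge and carries a methyl group, and C8 at the other end carries an acetyl group. The alkene has a methyl group on C7. Two bonds form, C8-C9 and C6-C7, a five-membered ring closes from N5, C6, C7, C9 and C8, and C7-C9 and N5-C8 each drop to a single bond. The varied group stands directly on an atom that gains a bond.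

What does the exchange do to the barrier? What happens at the transition state, at C9 and at its neighbour C7, and how far do the two new bonds get? Where does the step end?

The setting, unless another is named: electronic energy, ωB97M-V/def2-TZVP//B3LYP-D3(BJ)/def2-SVP, the gas phase, with a barrier measured from the separated molecules. Each member's transition state is the endo one; the exo paths are not compared here. In the calculation, from the trifluoromethyl member to the trifluoromethoxy member the barrier in electronic energy above the separated molecules at ωB97M-V/def2-TZVP//B3LYP-D3(BJ)/def2-SVP in the gas phase goes up by 4.4 kcal/mol, from 2.2 kcal/mol to 6.6 kcal/mol. Computed a second way, the barrier in electronic energy above the separated molecules at B3LYP-D3(BJ)/def2-SVP in the gas phase for the trifluoromethoxy member, 2.4 kcal/mol, is higher than that for the trifluoromethyl member, -3.1 kcal/mol.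

Now the transition state of each member. By bond order is meant the Wiberg bond order in the IAO basis, by charge the IAO charge, at B3LYP-D3(BJ)/def2-SVP. Along the path, the transition state is early in both members. The varied group stands on C9, and the bond to ask about next is C8-C9, the one that closes at this carbon. Then comes C6-C7, at the other alkene carbon. How far has each new bond come, and what has happened at the carbons C8 and C6 of the common reactant? On this question, the two members are about the same in the mean share of their change in bond order that the two forming bonds have made, the charge on C8 and the charge on C6, all at the transition state. How evenly do the two bonds change? For the evenness of the change, the synchronicity at the transition state of the trifluoromethyl member, 0.79, is smaller than that at the transition state of the trifluoromethoxy member, 0.87.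

Next comes the atom that carries the varied group. At C9, the charge on C9 at the transition state of the trifluoromethoxy member, -0.01 e, is more positive than that at the transition state of the trifluoromethyl member, -0.25 e. Its neighbour C7 carries the methyl group in both members. At C7, the charge on C7 at the transition state of the trifluoromethoxy member, -0.17 e, is more negative than that at the transition state of the trifluoromethyl member, -0.12 e.

Where does the step end? The product is the five-membered ring with the varied group on C9, for the trifluoromethoxy member `CC(=O)[C@@H]1[C@H](OC(F)(F)F)[C@H](C)CN1C`. For the whole step, the reaction energy in electronic energy between the separate, relaxed molecules of the two sides at ωB97M-V/def2-TZVP//B3LYP-D3(BJ)/def2-SVP in the gas phase for the trifluoromethyl member, -59.6 kcal/mol, and that for the trifluoromethoxy member, -59.9 kcal/mol, are about the same.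

Does the charge on C7 at the transition state go along with the barrier in this pair?

In this pair the lower barrier in electronic energy above the separated molecules at ωB97M-V/def2-TZVP//B3LYP-D3(BJ)/def2-SVP in the gas phase goes with the less negative charge on C7 at the transition state.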